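Notes to self on a sulfonyl azide meeting a terminal alkyne. As drawn: `CS(=O)(=O)[N:8]=[N+:4]=[N-:3].CC(C)(C)[C:5]#[CH:2]>>CC(C)(C)[c:5]1[n:3][n:4][n:8](S(C)(=O)=O)[cH:2]1`. N8 carries the methanesulfonyl group through its sulfur, N4 sits in the middle of the azide, and N3 is the bare end with nothing on it. C5 carries the tert-butyl group and C2 carries only its hydrogen. The new bonds are N8-C2 and N3-C5, so the sulfonyl nitrogen ends up on the hydrogen-bearing carbon and the bare nitrogen on the carbon with the tert-butyl group.

As drawn, from left to right, this step is a 1,3-dipolar cycloaddition of an azide to an alkyne.

What would one guess from the structures alone? The forecaster reasoned that the methanesulfonyl group would pull down the orbitals of the azide. It reasoned that this would make the azide a better acceptor than an ordinary alkyl azide. An unactivated alkyne should still face a concerted barrier here, though one below that of a plain alkyl azide with an alkyl alkyne. For the whole step, the forecaster reasoned that an alkyne pi bond would be traded for new sigma bonds and an aromatic ring. It expected an exothermic step, and it thought the sulfonyl group on N8 would take a little off the stabilisation of the ring.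

Now the height of the climb itself. Energies are given in electronic energy at ωB97M-V/def2-TZVP//B3LYP-D3(BJ)/def2-SVP in the gas phase and a barrier is counted from the separated molecules, unless something else is named. The calculation finds a 19.7 kcal/mol barrier at ωB97M-V/def2-TZVP//B3LYP-D3(BJ)/def2-SVP in the gas phase, in electronic energy, above the separated molecules. On that height, the blind forecast of 25.0 kcal/mol for the barrier in electronic energy above the separated molecules at ωB97M-V/def2-TZVP//B3LYP-D3(BJ)/def2-SVP in the gas phase came out 5.3 kcal/mol too high.

That is one number for one saddle point, and the same saddle point carries others, one for each kind of energy. Zero-point energy comes first, with a 20.5 kcal/mol barrier at ωB97M-V/def2-TZVP//B3LYP-D3(BJ)/def2-SVP in the gas phase, in electronic energy with zero-point energy, above the separated molecules. Enthalpy comes next, with a 20.1 kcal/mol barrier at ωB97M-V/def2-TZVP//B3LYP-D3(BJ)/def2-SVP in the gas phase, in enthalpy, above the separated molecules.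

The quantity that enters a rate constant is the difference between the saddle point and the starting molecules once thermal motion is counted at a stated temperature and standard state. Handling the low modes after Grimme brings a 33.4 kcal/mol barrier at ωB97M-V/def2-TZVP//B3LYP-D3(BJ)/def2-SVP in the gas phase, in free energy (low modes after Grimme, 1 atm), above the separated molecules. The other standard state has a 31.5 kcal/mol barrier at ωB97M-V/def2-TZVP//B3LYP-D3(BJ)/def2-SVP in the gas phase, in free energy (low modes after Grimme, 1 M), above the separated molecules.

Now I keep the geometries and swap the method, and the barrier in electronic energy above the separated molecules in the gas phase, always with the saddle point and the minima on both sides as optimised at B3LYP-D3(BJ)/def2-SVP, comes to 13.6 kcal/mol at B3LYP-D3(BJ)/def2-SVP, 19.0 kcal/mol at B3LYP/6-31G(d), 17.2 kcal/mol at PBE0-D3(BJ)/def2-TZVP, 22.3 kcal/mol at ωB97X-D/def2-TZVP and 19.7 kcal/mol at ωB97M-V/def2-TZVP.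

Continuum solvent comes last. Going from the gas phase to a conductor-like polarizable continuum model of acetonitrile at B3LYP-D3(BJ)/def2-SVP, in electronic energy, raises the barrier, counted from the separated molecules, by 2.9 kcal/mol. For the other solvent, going from the gas phase to a conductor-like polarizable continuum model of toluene at B3LYP-D3(BJ)/def2-SVP, in electronic energy, raises the barrier, counted from the separated molecules, by 1.7 kcal/mol.

Last comes where the step leads. The path has a -62.5 kcal/mol reaction energy at ωB97M-V/def2-TZVP//B3LYP-D3(BJ)/def2-SVP in the gas phase, in electronic energy, between the minima at the two ends of the path. The separate molecules show a -67.1 kcal/mol reaction energy at ωB97M-V/def2-TZVP//B3LYP-D3(BJ)/def2-SVP in the gas phase, in electronic energy, between the separate, relaxed molecules of the two sides. The blind forecast of -55.0 kcal/mol for the reaction energy in electronic energy between the separate, relaxed molecules of the two sides at ωB97M-V/def2-TZVP//B3LYP-D3(BJ)/def2-SVP in the gas phase came out 12.1 kcal/mol too high.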